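`CC(C)(C)/[CH:4]=[CH:7]/[CH+]/[CH:9]=[CH:2]/C`

A tert-butyl group sits on C4 and a methyl group on C2, and these two carbons are the ends of the five-carbon chain in `CC(C)(C)/[CH:4]=[CH:7]/[CH+]/[CH:9]=[CH:2]/C>>CC(C)(C)[C@@H:4]1[C@@H:2](C)[CH+:9]C=[CH:7]1`.

The step drawn here, read from left to right, is a 4 pi electrocyclic ring closure of a pentadienyl cation.

What lies between the two ends? Next to C4 stands C7, joined to it by a double bond, and next to C2 stands C9, also joined to it by a double bond. C7 and C9 each carry one hydrogen and no other group, as do C4 and C2 beside their alkyl groups. Both C7 and C9 are bonded to the central carbon, which has no label, carries one hydrogen and bears the formal positive charge as drawn. Both double bonds are drawn trans: the tert-butyl group stands trans to the central carbon across the double bond at C4, and the methyl group stands trans to the central carbon across the double bond at C2.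

Which bonds change? The two chain ends join: C2-C4 forms, and it is the one bond made in this step. C2-C9 drops to a single bond. C7-C4 drops to a single bond. No bond breaks, and nothing leaves the molecule.

What is new in the product? A five-membered carbon ring, closed by C2-C4. C4 and C2 are now ring members and stereocentres, with the configuration of each drawn, and they still hold the tert-butyl group and the methyl group. The drawn double bond of the ring joins C7 to the formerly central carbon, and the formal positive charge stands on C9.

Barriers from the reactant at its lowest located minimum, in electronic energy, in the gas phase, on geometries optimised at B3LYP-D3(BJ)/def2-SVP.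

-4.0 kcal/mol: by so much this step's barrier moves from B3LYP-D3(BJ)/def2-SVP, 17.7 kcal/mol, to ωB97M-V/def2-TZVP, 13.7 kcal/mol. Its class, 188 steps computed alike, has a median of -2.1 kcal/mol for that change, with eight of ten from -4.1 kcal/mol to -0.4 kcal/mol: this step lies inside that span. Add the class's median to a barrier at B3LYP-D3(BJ)/def2-SVP: in eight of ten or more of these steps the sum lay within 2.0 kcal/mol of the barrier at ωB97M-V/def2-TZVP; on a next step of the class allow for as much. For this step the sum is 15.6 kcal/mol and the barrier at ωB97M-V/def2-TZVP 13.7 kcal/mol: 1.9 kcal/mol apart, within the allowance; with nothing added the two barriers lie 4.0 kcal/mol apart; this step is itself among the 188 steps counted.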